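`N#C[c:5]1[cH:4][cH:6]o[cH:3]1.C1CC1[CH:2]=[O:1]`

What does replacing the methoxy group on C5 by a cyano group do to the addition of the aldehyde `[O:1]=[CH:2]C1CC1` to a furan, in its barrier and at its transition state?

The ring of atoms in which the bonds change holds six atoms: C3, C2, O1, C6, C4 and C5. Two bonds form, C3-C2 and C6-O1. C2-O1 drops to a single bond, C5-C4 rises to a double bond, and C3-C5 and C4-C6 drop to single bonds. In both members the transition state is endo.

The furan is `N#C[c:5]1[cH:4][cH:6]o[cH:3]1` in the cyano member and `CO[c:5]1[cH:4][cH:6]o[cH:3]1` in the methoxy member. The varied group stands inside the reacting ring, on C5, an atom that forms no new bond itself. C5 is bonded to C3, one end of the new C3-C2 bond. C4 stands between C5 and C6, the carbon end of the new C6-O1 bond.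

Two questions are open. How high is the barrier in each member, and what differs at the transition state?

For the energies, what follows is electronic energy at ωB97M-V/def2-TZVP on geometries from B3LYP-D3(BJ)/def2-SVP in the gas phase wherever nothing else is named, with each barrier counted from the separated molecules. In the calculation, going from the methoxy member to the cyano member raises the barrier in electronic energy above the separated molecules at ωB97M-V/def2-TZVP//B3LYP-D3(BJ)/def2-SVP in the gas phase by 6.2 kcal/mol, from 22.5 kcal/mol to 28.7 kcal/mol. Beside these two barriers stands a second pair: the barrier in electronic energy above the separated molecules at B3LYP-D3(BJ)/def2-SVP in the gas phase for the methoxy member, 21.6 kcal/mol, is lower than that for the cyano member, 27.3 kcal/mol.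

Where does the step end in each member? By the calculation, the reaction energy in electronic energy between the separate, relaxed molecules of the two sides at ωB97M-V/def2-TZVP//B3LYP-D3(BJ)/def2-SVP in the gas phase for the cyano member, 4.5 kcal/mol, is higher than that for the methoxy member, -1.8 kcal/mol.

Now the two transition states. For what comes next, by bond order is meant the Wiberg bond order in the IAO basis, by charge the IAO charge, at B3LYP-D3(BJ)/def2-SVP. On the position along the path, the transition state is central in both members.

The group stands on C5, and C5 is bonded to C3. The bond to ask about now is C3-C2, with C6-O1 beside it. Which of the two has come further in each member? In the calculation, at the transition state of the cyano member, C3-C2 is further along than C6-O1, and at the transition state of the methoxy member, C6-O1 is less advanced than C3-C2. Across the pair, the two members are about the same in the share of its change in bond order that C3-C2 has made, the share of its change in bond order that C6-O1 has made, the charge on C6 and the charge on C2, all at the transition state.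

There remain two reacting atoms, one at each end of the new bonds. C3 stands next to the group and is joined to C2 in the product. At C3, the charge on C3 at the transition state of the methoxy member, 0.01 e, is more negative than that at the transition state of the cyano member, 0.04 e. O1 is the aldehyde oxygen and is joined to C6 in the product. At O1, the charge on O1 at the transition state of the methoxy member, -0.51 e, is more negative than that at the transition state of the cyano member, -0.46 e.

Does the barrier go with the charge on O1 at the transition state?

In this pair the lower barrier in electronic energy above the separated molecules at ωB97M-V/def2-TZVP//B3LYP-D3(BJ)/def2-SVP in the gas phase goes with the more negative charge on O1 at the transition state.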